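`COC(=O)[C:2](C#N)=[N+:8]=[N-:1].CO[C:6]#[CH:7]`

Two bonds have to be made, C2-C6 and N1-C7, and none is broken outright; the whole job as drawn is `COC(=O)[C:2](C#N)=[N+:8]=[N-:1].CO[C:6]#[CH:7]>>COC(=O)[C@:2]1(C#N)[N:8]=[N:1][CH:7]=[C:6]1OC`. As drawn, from left to right, this step is a 1,3-dipolar cycloaddition of a diazo compound to an alkyne.

The diazo compound is `COC(=O)[C:2](C#N)=[N+:8]=[N-:1]`. Its diazo carbon C2 carries a methyl ester group and a cyano group and has no hydrogen on it. C2 is double-bonded to N8, which holds the formal plus charge, and N8 is double-bonded to the end nitrogen N1, which holds the formal minus charge. The alkyne is `[CH:7]#[C:6]OC`: C6 carries a methoxy group through its oxygen, and the terminal carbon C7 carries one hydrogen. The product side is one molecule, `COC(=O)[C@:2]1(C#N)[N:8]=[N:1][CH:7]=[C:6]1OC`, with a five-membered ring made up of C2, N8, N1, C7 and C6. The new bond C2-C6 joins the diazo carbon to the methoxy-bearing alkyne carbon, and the new bond N1-C7 joins the end nitrogen to the hydrogen-bearing alkyne carbon. C2-N8 drops to a single bond. C6-C7 drops to a double bond. Neither nitrogen holds a formal charge in the product. C2 now has four different groups on it, the ester, the cyano, N8 and C6, and is drawn as a stereocentre.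

By reaction energy is meant the difference between the separate, relaxed molecules of the two sides; only the level of the energy changes: the geometries are those of B3LYP-D3(BJ)/def2-SVP; electronic energies in the gas phase are used throughout. This step's reaction energy reads -45.3 kcal/mol at M06-2X/def2-TZVP and -51.5 kcal/mol at ωB97M-V/def2-TZVP; that is a shift of -6.2 kcal/mol. Among the 479 steps counted for this class, the shift has a median of -5.3 kcal/mol, eight of ten from -6.2 kcal/mol to -4.4 kcal/mol; this step, one of those counted, lies at the lower end of that span. Given a further step of the class, its reaction energy at M06-2X/def2-TZVP less 5.3 kcal/mol stands for the one at ωB97M-V/def2-TZVP, give or take 0.9 kcal/mol, as far as that span reaches from the median; such a margin covers the move from one level to the other and says nothing of the error left at the second. Applied to this step, the rule turns -45.3 kcal/mol into -50.6 kcal/mol (less 5.3 kcal/mol); the value computed at ωB97M-V/def2-TZVP is -51.5 kcal/mol; 0.9 kcal/mol apart, inside the margin.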